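`CC(C)[N:5]=[N+:6]=[N-:9].C[C:1]#[C:7]Br>>CC(C)[n:5]1[n:6][n:9][c:7](Br)[c:1]1C`

`CC(C)(C)[N:5]=[N+:6]=[N-:9].C[C:1]#[C:7]Br>>CC(C)(C)[n:5]1[n:6][n:9][c:7](Br)[c:1]1C`

The two reactions shown share their class: either one, taken from left to right as drawn, is a 1,3-dipolar cycloaddition of an azide to an alkyne.

Both reactions start from the same alkyne, a three-carbon chain with a methyl group on C1 and a bromine on C7. On the left-hand side of each stand two separate molecules: that alkyne and an organic azide, a straight chain of three nitrogens, N5, N6 and N9, with a formal plus charge on N6 and a formal minus charge on N9. On the right-hand side stands one molecule, a five-membered triazole ring that runs N5, N6, N9, C7, C1 and back to N5. Two new bonds appear, the same in both members: N5-C1 and N9-C7. As drawn, no bond breaks. C1-C7, a triple bond on the left, is a ring bond on the right. N6-N9, drawn double on the left, is also a ring bond on the right, and the two formal charges are gone. The one group that changes sits directly on N5, an atom whose bonds change, on both sides: at the end of the azide chain on the left, and on the ring nitrogen bonded to C1 on the right. The isopropyl member has an isopropyl group there, and the tert-butyl member has a tert-butyl group.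

Only the medium changes; the reaction energies stay electronic and at B3LYP-D3(BJ)/def2-SVP; a reaction energy is, for both members, the difference between the separate, relaxed molecules of the two sides, left-hand side subtracted from right-hand side; the structures of reactants and products were optimised once, in the gas phase, and both media use them; two reaction energies within 1.0 kcal/mol of each other are too close to call; otherwise the more negative one is named as the lower.

The isopropyl member's reaction energy in the gas phase amounts to -77.1 kcal/mol, the tert-butyl member's to -73.6 kcal/mol; the difference comes to 3.5 kcal/mol, and the lower value belongs to the isopropyl member.

The reaction energies in a conductor-like polarizable continuum model of acetonitrile are -79.8 kcal/mol (the isopropyl member) and -76.0 kcal/mol (the tert-butyl member): a difference of 3.8 kcal/mol, and the isopropyl member lies lower.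

The difference, the tert-butyl member's reaction energy less the isopropyl member's, is itself a reaction energy: that of a formal exchange, the tert-butyl member's reaction run forwards and the isopropyl member's run backwards.

As the medium changes, the isopropyl member's reaction energy shifts by -2.7 kcal/mol, the tert-butyl member's by -2.4 kcal/mol: the difference goes from +3.5 kcal/mol to +3.8 kcal/mol, a change of 0.3 kcal/mol.

From 327 reactions of this class 420 pairs were formed and counted: signs aside, the median is 1.2 kcal/mol for a reaction energy's shift and 0.4 kcal/mol for a difference's change, and 1.0 kcal/mol bounds the change in eight pairs out of ten; a lower member can be named in the gas phase in 264 pairs: in the conductor-like model of acetonitrile the same member is lower in 215, the other in 1, and the call is too close in 48; this pair was itself counted.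

In the case of one more pair from this class, carry the difference in the gas phase over unchanged; eight times out of ten the difference in the conductor-like model of acetonitrile lies within 1.0 kcal/mol of that; in 215 of the 264 ranked pairs the lower member stays the same; one reaction energy alone shifts by 1.2 kcal/mol in the median, at least double the 0.4 kcal/mol of a difference; the counts compare one setting with the other and give no verdict on the continuum model.

The rule, applied to this pair, misses by 0.3 kcal/mol, within the 1.0 kcal/mol allowed; in the gas phase as in the conductor-like model of acetonitrile, the lower reaction energy belongs to the isopropyl member.

How often such an estimate holds was counted on some computed cases of the class; for further cases it may hold less often.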